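`CCO[CH2:4][C:8](=O)[CH:9]=[N+:2]=[N-:3]`

C4-C9 has to form, and C4-C8 and C9-N2 have to break, for the reactant `CCO[CH2:4][C:8](=O)[CH:9]=[N+:2]=[N-:3]` to give `CCO[CH2:4][CH:9]=[C:8]=O` and dinitrogen, `[N:2]#[N:3]`. The labelled equation is `CCO[CH2:4][C:8](=O)[CH:9]=[N+:2]=[N-:3]>>CCO[CH2:4][CH:9]=[C:8]=O.[N:2]#[N:3]`. The reactant is an open chain with no ring. Read from its ethyl end, it runs through the ether oxygen to the methylene carbon C4, then to the carbonyl carbon C8, then to the diazo carbon C9, and ends with the two nitrogen atoms N2 and N3. C4 carries two hydrogens and the ethoxy group. C8 carries the carbonyl oxygen and has two carbon neighbours, C4 and C9. C9 carries one hydrogen and, as drawn, a double bond to N2. N2 bears a formal positive charge, and the terminal atom N3 bears a formal negative charge. In the same step, C8-C9 rises to a double bond and N2-N3 rises to the triple bond of dinitrogen. Neither product carries a formal charge. The organic product is a ketene, an open chain like the reactant. C8 now stands at the end of the carbon chain and holds its oxygen through a double bond, with no other group on it. C9 lies between C8 and C4 and still carries its one hydrogen. C4 still carries its two hydrogens and the ethoxy group, so the ethoxymethyl unit that stood on the carbonyl carbon of the reactant stands on C9 in the product. The ethyl group and the ether oxygen are the same in the reactant and in the ketene, and the two nitrogen atoms leave as a separate neutral molecule.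

As drawn, this reaction is a Wolff rearrangement; a card of that class is counted over 56 such reactions that we have computed ourselves, each with a path that joins its two ends; all of them start from a diazoketone in which a primary carbon shifts (Wolff). Energies are electronic energies at ωB97M-V/def2-TZVP//B3LYP-D3(BJ)/def2-SVP in the gas phase; a barrier counts from the minimum at the reactant end of the path. The card's median barrier is 34.0 kcal/mol, and eight of ten of its barriers lie between 33.0 kcal/mol and 36.1 kcal/mol. How far such an estimate carries, the members show: left out in turn and given the median of the others, they are missed by 1.0 kcal/mol on the mean; for 88% of them the estimate lies within two kcal/mol. Left out in its turn, this reaction is given 34.0 kcal/mol. Calculated, the barrier is 36.1 kcal/mol. This barrier lies at the upper edge of the span in which eight of ten of the card's barriers lie. At 2.1 kcal/mol too low, the estimate's miss is larger than the card's mean error of 1.0 kcal/mol. At the saddle point, C4-C9 measures 2.20 Å to 2.24 Å in eight of ten of the card's reactions, 2.22 Å by the card's estimate and 2.26 Å in the calculation; C4-C8 measures 1.59 Å to 1.64 Å in eight of ten of the card's reactions, 1.60 Å by the card's estimate and 1.64 Å in the calculation; C9-N2 measures 2.11 Å to 2.23 Å in eight of ten of the card's reactions, 2.19 Å by the card's estimate and 2.05 Å in the calculation. Judged by how far the bond changes have come, the transition state is early.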